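At the reactant end of the path stands one bicyclic molecule, and the drawn reaction turns it into two molecules: `CO[C:8]1=[CH:1][C@@:7]2(C(F)(F)F)[C:10](=O)[O:11][C@@H:4]1[CH:3]=[CH:9]2>>O=[C:10]=[O:11].CO[c:8]1[cH:4][cH:3][cH:9][c:7](C(F)(F)F)[cH:1]1`. As drawn, from left to right, this step is a retro-Diels-Alder loss of carbon dioxide from the bicyclic adduct of a 2-pyrone and an alkyne.

Read the left side atom by atom. C7 and C4 are the bridgeheads, and three bridges join them. One bridge runs from C7 through C1 and C8 to C4; C1 and C8 share a double bond, and C8 carries the methoxy group. A second runs from C7 through C9 and C3 to C4, and C9 and C3 also share a double bond. The third is the ester bridge: C10 is bonded to C7 and carries the carbonyl oxygen, and O11 links C10 to C4. C7 also bears the trifluoromethyl group, and C4 bears a hydrogen. Each of the three rings of the bicycle has six atoms.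

Now the right side. Two bonds break, C7-C10 and C4-O11, and the ester bridge leaves as carbon dioxide, where O11-C10 rises to a double bond. The remaining six ring carbons, C7, C1, C8, C4, C3 and C9, stand in a benzene ring with the methoxy group on C8 and the trifluoromethyl group on C7. C3-C4 and C4-C8, drawn single on the left, belong to that ring, as do C7-C1 and C7-C9. C1-C8 and C9-C3, drawn double on the left, belong to it as well.

Barriers are counted from the minimum at the reactant end of the path; unless something else is named they are given in electronic energy, in the gas phase, at B3LYP-D3(BJ)/def2-SVP. Bond orders are Wiberg bond orders in the IAO basis and charges are IAO charges.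

Take C7-C10 and C4-O11, the two bonds that tie the ester bridge to the bridgeheads: at 24% of the stretch of the path in which the bonds change the electronic energy at B3LYP-D3(BJ)/def2-SVP in the gas phase is 14.3 kcal/mol above the minimum at the reactant end of the path, with C7-C10 at 1.70 Å (bond order 0.73), C4-O11 at 1.81 Å (0.62).

Where does the transition state lie? The transition state comes at 36% of the stretch of the path in which the bonds change.

How high does the transition state stand? The calculation gives a 16.6 kcal/mol barrier in electronic energy above the minimum at the reactant end of the path at B3LYP-D3(BJ)/def2-SVP in the gas phase. Right beside it stands a 21.9 kcal/mol barrier in electronic energy above the minimum at the reactant end of the path at ωB97M-V/def2-TZVP//B3LYP-D3(BJ)/def2-SVP in the gas phase.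

How far have the two breaking bonds changed there? The two breaking bonds have made 40% of their change in bond order at the transition state, on average: by that measure (under 40% early, over 60% late) it is central; where it lies on the way, in per cent of the stretch, is another measure. Along the path the bonds change in one stage.

The same two bonds, C7-C10 and C4-O11, come up once more on the far side of the transition state: at 72% of the stretch of the path in which the bonds change the electronic energy at B3LYP-D3(BJ)/def2-SVP in the gas phase is 3.0 kcal/mol below the minimum at the reactant end of the path, with C7-C10 at 2.13 Å (bond order 0.20), C4-O11 at 2.19 Å (0.08).

The point at 72% of that stretch is not the path's end: its energy stands 51.2 kcal/mol above the minimum at the product end of the path. For the whole step the calculation finds a reaction energy of -54.2 kcal/mol in electronic energy between the minima at the two ends of the path at B3LYP-D3(BJ)/def2-SVP in the gas phase.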